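How high is the barrier for this step, and how long are the two forming bonds at the saddle point?

Let us begin with the drawn structures, because everything else is reasoned from them: `N(C(=O)[C:9]#[CH:1])(c1cc(OC)cc(c1)OC)[C@H](c1ccc(OC)cc1)C(NC1CCCCC1)=O.[N:2](=[N+:6]=[N-:5])C1CCCCC1>>c1(cc(cc(OC)c1)N(C([c:9]1[n:5][n:6][n:2](C2CCCCC2)[cH:1]1)=O)[C@H](c1ccc(cc1)OC)C(NC1CCCCC1)=O)OC`. In the substrate, C1 is the terminal carbon of the triple bond, and C9 is the alkyne carbon joined to the amide carbonyl. In the cyclohexyl azide, N2 carries the cyclohexyl ring, N6 is the central nitrogen and N5 is the terminal one. Two bonds form, C1-N2 and C9-N5. This is a cycloaddition of an azide to a terminal alkyne that gives the 1,4-triazole.

Take a blind forecast next, and give it a fair hearing. The forecaster saw the structures, the changing bonds, the method and the questions, and no number. The forecaster reasoned that the azide and the alkyne would both have to bend at considerable cost. It thought the carbonyl group would help somewhat by lowering the acceptor orbital of the alkyne. The forecaster judged a tertiary amide to be a weaker activator than an ester or ketone. It also thought the nitrogen substituents might twist the amide partly out of conjugation. The forecaster concluded that the barrier would stay below that of an unactivated alkyne.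

For the geometry, the forecaster expected both forming bonds to be a little over a typical forming length for this kind of addition. In the forecaster's view polarisation would make C1 the electrophilic end of the alkyne. The forecaster thought N2 would carry substantial electron density and face the open terminal carbon, so C1-N2 should be the shorter forming bond. It expected C9 to be less electrophilic and C9-N5 to be the longer forming bond.

Now let us turn to the calculation. The origin of the energies and structures is the neural network potential OrbMol v2. The potential imitates ωB97M-V with def2-TZVPD. A small network trained on similar steps at the potential's target DFT level corrected both geometries and energies. Gas-phase electronic energy is meant, measured from the two partners' complex. The step as a whole carries a -68.6 kcal/mol reaction energy, from the first minimum to the last. The transition state comes with a 22.4 kcal/mol barrier. The blind forecast of 20.0 kcal/mol for the barrier lies 2.4 kcal/mol under the calculated value. One conformer and arrangement of the partners was followed, and a lower one is not ruled out.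

Next comes the look of the transition state. Wiberg bond orders and charges are from GFN2-xTB. Inside the alkyne and the azide, the saddle point shows a bond order of 2.56 for C1-C9 in the transition state, a bond order of 1.46 for N2-N6 and a bond order of 2.12 for N6-N5. For the two new contacts, the same structure shows a bond order of 0.28 for C1-N2 and a bond order of 0.22 for C9-N5.

For comparison, the product has C1-N2 measuring 1.34 Å at the end of the path and C9-N5 measuring 1.36 Å at the path's product end. Back at the transition state, the computed structure has C1-N2 of length 2.06 Å in the transition state. The forecast of 2.08 Å for C1-N2 is 0.02 Å longer than the calculated value. The other new contact in that structure shows C9-N5 at 2.24 Å at the saddle. The forecast of 2.28 Å for C9-N5 is 0.04 Å longer than the calculated value.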